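For the reaction `C[C:7](/[CH:4]=[CH:8]\[CH:3]=[C:1](\c1ccncc1)[CH:10]=[CH2:9])=[CH2:6]>>C/[C:7]1=[CH:4]/[CH:8]=[CH:3]\[C:1](c2ccncc2)=[CH:10]/[CH2:9][CH2:6]1`, how high is the barrier, and how far does that number differ from one level of theory to another?

The answer starts with the bonds. C9-C6 forms, the one new bond of the step, and it joins the two ends of the chain. C7-C6, C8-C4, C1-C3 and C9-C10 each drop to a single bond. C4-C7, C3-C8 and C10-C1 each rise to a double bond. The product `C/[C:7]1=[CH:4]/[CH:8]=[CH:3]\[C:1](c2ccncc2)=[CH:10]/[CH2:9][CH2:6]1` holds a ring of eight carbon atoms, with the methyl group on C7 and the pyridine ring on C1. The step drawn here, read from left to right, is an 8 pi electrocyclic ring closure of an octatetraene. The barrier is counted from the lowest conformer of the tetraene; the reactant end of the computed path is a coiled form of the chain that lies above that conformer, so a height counted from that end is smaller and is not the barrier of the reaction.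

The saddle point and the minima on both sides were optimised at B3LYP-D3(BJ)/def2-SVP in gas phase, and every other level here is a single point on those geometries. How high is the barrier at each level? What reaction energy does each level give? And how far does each barrier stand from the one at the level of the optimisation? What follows is electronic energy at B3LYP-D3(BJ)/def2-SVP in the gas phase, with each barrier counted from the reactant at its lowest located minimum, wherever nothing else is named.

The step starts with the level of the optimisation itself, where the calculation gives a 10.2 kcal/mol barrier in electronic energy above the reactant at its lowest located minimum at B3LYP-D3(BJ)/def2-SVP in the gas phase. On those geometries, a level with the basis set of the optimisation comes to a 13.1 kcal/mol barrier in electronic energy above the reactant at its lowest located minimum at B3LYP/def2-SVP//B3LYP-D3(BJ)/def2-SVP in the gas phase. Another basis set on the functional of the optimisation brings a 9.6 kcal/mol barrier in electronic energy above the reactant at its lowest located minimum at B3LYP-D3(BJ)/6-31G(d)//B3LYP-D3(BJ)/def2-SVP in the gas phase. A different functional then enters, with a 12.2 kcal/mol barrier in electronic energy above the reactant at its lowest located minimum at M06-2X/6-311+G(d,p)//B3LYP-D3(BJ)/def2-SVP in the gas phase. A further basis set on that functional yields a 13.0 kcal/mol barrier in electronic energy above the reactant at its lowest located minimum at M06-2X/def2-TZVP//B3LYP-D3(BJ)/def2-SVP in the gas phase.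

Now the product side, in the same sequence of levels. The optimisation's own level assigns the step a -15.7 kcal/mol reaction energy in electronic energy between the reactant and the product, each at its lowest located minimum at B3LYP-D3(BJ)/def2-SVP in the gas phase. Next stands a -13.7 kcal/mol reaction energy in electronic energy between the reactant and the product, each at its lowest located minimum at B3LYP/def2-SVP//B3LYP-D3(BJ)/def2-SVP in the gas phase. The third entry is a -15.8 kcal/mol reaction energy in electronic energy between the reactant and the product, each at its lowest located minimum at B3LYP-D3(BJ)/6-31G(d)//B3LYP-D3(BJ)/def2-SVP in the gas phase. The fourth is a -18.0 kcal/mol reaction energy in electronic energy between the reactant and the product, each at its lowest located minimum at M06-2X/6-311+G(d,p)//B3LYP-D3(BJ)/def2-SVP in the gas phase. The sequence closes with a -17.2 kcal/mol reaction energy in electronic energy between the reactant and the product, each at its lowest located minimum at M06-2X/def2-TZVP//B3LYP-D3(BJ)/def2-SVP in the gas phase.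

What remains is the shift of each barrier, taken one level at a time. The level that keeps the basis set stands at the head of the sequence: set against B3LYP-D3(BJ)/def2-SVP, B3LYP/def2-SVP//B3LYP-D3(BJ)/def2-SVP raises the barrier, counted from the reactant at its lowest located minimum, by 2.9 kcal/mol; both barriers are in electronic energy in the gas phase. The second basis set is next: set against B3LYP-D3(BJ)/def2-SVP, B3LYP-D3(BJ)/6-31G(d)//B3LYP-D3(BJ)/def2-SVP moves the barrier, counted from the reactant at its lowest located minimum, by 0.6 kcal/mol: the two values count as about the same; both barriers are in electronic energy in the gas phase. With the different functional, set against B3LYP-D3(BJ)/def2-SVP, M06-2X/6-311+G(d,p)//B3LYP-D3(BJ)/def2-SVP raises the barrier, counted from the reactant at its lowest located minimum, by 2.0 kcal/mol; both barriers are in electronic energy in the gas phase. For the last level, set against B3LYP-D3(BJ)/def2-SVP, M06-2X/def2-TZVP//B3LYP-D3(BJ)/def2-SVP raises the barrier, counted from the reactant at its lowest located minimum, by 2.8 kcal/mol; both barriers are in electronic energy in the gas phase.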